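Start with what sits on and next to the reacting atoms in this reaction: `Cl[C:12]1=[CH:9][CH:7]=[CH:3][CH2:1][CH2:10]1.CN1C(=O)[CH:6]=[CH:4]C1=O>>Cl[c:12]1[cH:9][cH:7][cH:3][cH:1][cH:10]1.CN1C(=O)[CH2:6][CH2:4]C1=O`. The step drawn here, read from left to right, is a transfer of two hydrogens from a dihydroarene to an alkene, drawn as one step. What do you see at the reacting carbons of the left-hand ring? C1 and C10 are neighbouring methylene carbons of a six-membered ring, and each carries one of the two hydrogens that are transferred: H1 on C1 and H10 on C10. The chlorine sits on neither of them. It stands on C12, the ring neighbour of C10, and C12 carries a double bond to C9. The other neighbour, next to C1, is C3, with its double bond to C7. A single bond, C9-C7, links these two double bonds.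

And the partner? It is a five-membered imide ring with a methyl group on nitrogen, and its carbon-carbon double bond is C6-C4. Each of these two carbons bears one hydrogen and is joined to a carbonyl carbon, and both carbonyl carbons are bonded to the nitrogen.

Which bonds break? H1-C1 and C10-H10. Which bonds form? H1-C6 and H10-C4. What becomes of the double bond of the partner? C6-C4 drops to a single bond, and the imide ring is now saturated, with C6 and C4 as methylene carbons. And the six-membered ring? C1-C10, C1-C3, C10-C12 and C9-C7 gain double-bond character, while C12-C9 and C7-C3 become bonds of a new benzene ring, with the chlorine on C12.

The geometries come from B3LYP-D3(BJ)/def2-SVP; the barriers, electronic energies in the gas phase, count from the separated molecules. 15.8 kcal/mol at B3LYP-D3(BJ)/def2-SVP, 27.5 kcal/mol at ωB97M-V/def2-TZVP: this step's barrier moves by +11.7 kcal/mol between the two. Eight of ten of the 33 steps of its class computed alike show a move between +10.8 kcal/mol and +11.9 kcal/mol, with a median of +11.4 kcal/mol: this step lies inside that span. The barrier at B3LYP-D3(BJ)/def2-SVP with the class's median added came within 0.6 kcal/mol of the barrier at ωB97M-V/def2-TZVP in eight of ten or more of these steps: allow for as much on a next step of the class. For this step the sum is 27.2 kcal/mol and the barrier at ωB97M-V/def2-TZVP 27.5 kcal/mol: 0.3 kcal/mol apart, within the allowance; without the median added the miss is 11.7 kcal/mol; this step is itself among the 33 steps counted.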